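In the reaction `CC[C:1]#[N+:9][CH2-:4].CN(C)[C:6]#[N:7]>>CC[C:1]1=[N:9][CH2:4][N:7]=[C:6]1N(C)C`, an ethyl group sits on C1 of the nitrile ylide, and a dimethylamino group sits on C6 of the cyano compound. As drawn, from left to right, this step is a 1,3-dipolar cycloaddition of a nitrile ylide to a cyano group. The ylide is a chain of three atoms, C1, N9 and C4: C1 is joined to N9 by a triple bond, N9 carries a formal positive charge, and C4 is a methylene end with a formal negative charge. In the cyano compound, C6 is joined by a triple bond to N7, a terminal nitrogen with no substituent. Two bonds form: C1-C6 joins the carbon bearing the ethyl group to the carbon bearing the dimethylamino group, and C4-N7 joins the methylene end to the terminal nitrogen. The triple bond C6-N7 is drawn as a double bond in the product, where C1 carries a double bond to N9. The product `CC[C:1]1=[N:9][CH2:4][N:7]=[C:6]1N(C)C` is a neutral five-membered ring of C1, C6, N7, C4 and N9, with the methylene C4 between the two nitrogens. Every barrier here is an electronic energy at B3LYP-D3(BJ)/def2-SVP; no structure was relaxed in a solvent model: each such model acts on the gas-phase geometries as they are; each barrier stands above the separated molecules. For this step a barrier of 6.0 kcal/mol in the gas phase stands beside one of 9.1 kcal/mol in a conductor-like polarizable continuum model of acetonitrile; that makes a shift of +3.1 kcal/mol. With 34 steps of this class counted, the barrier shifts by a median of +2.0 kcal/mol, in eight of ten steps by +0.4 kcal/mol to +3.8 kcal/mol; this step is one of the counted; it lies within that span. Turning to a further step of this class, the barrier in the gas phase plus 2.0 kcal/mol serves as the estimate of the one in the conductor-like model of acetonitrile, in most cases within 1.8 kcal/mol, the farthest that the span runs from its median; the margin tells how well the one medium's barrier can stand in for the other's, nothing on the continuum model's accuracy; the margin of this class is larger than half of its median shift (1.8 kcal/mol against 2.0 kcal/mol): in eight of ten counted steps the barrier shifts the same way, by +0.4 kcal/mol at one end and +3.8 kcal/mol at the other, so the class gives the direction and not the size. On the present step 6.0 kcal/mol plus 2.0 kcal/mol comes out at 8.0 kcal/mol, while the conductor-like model of acetonitrile gives 9.1 kcal/mol; the gap, 1.1 kcal/mol, lies inside the margin; with nothing added the gap would be 3.1 kcal/mol.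

How often such an estimate holds was counted on some computed cases of the class; for further cases it may hold less often.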